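`CN1[CH2:6][CH:7]=[C:5](C2OCCO2)[CH2:9]1`

Start with what is drawn. The reactant is a five-membered ring of one nitrogen and four carbons, and the nitrogen carries a methyl group. C6 and C9 are the two ring carbons bonded to that nitrogen, so the atoms that lose hydrogen both sit right beside the methyl-bearing atom. Each of them is a methylene carbon: C6 has H6 among its hydrogens, and C9 has H9. C7 and C5 are joined by the ring's one double bond. C7 carries a single hydrogen and links to C6. C5 links to C9 and carries the substituent, a dioxolane ring attached through the carbon between its two oxygens. C5 is bonded to C9 and separated from C6 by C7, and this is the one thing on the drawing that tells the two methylene carbons apart.

Written out, the step is `CN1[CH2:6][CH:7]=[C:5](C2OCCO2)[CH2:9]1>>Cn1[cH:6][cH:7][c:5](C2OCCO2)[cH:9]1.[H][H]`.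

The step drawn here, read from left to right, is a loss of dihydrogen from a five-membered ring (a 1,4-elimination across the ring).

Reading across the arrow, H6-H9 forms, while H6-C6 and C9-H9 break. The ring has changes of its own: C6-C7 rises to a double bond, C5-C9 rises to a double bond, and C7-C5 drops to a single bond. H6 and H9 start on two different carbons, and those carbons are not bonded to each other. They are linked through the nitrogen on one side and through C7 and C5 on the other. The ring stays five-membered, the nitrogen keeps its methyl group, and the dioxolane ring stays on C5. The two hydrogens leave as a separate molecule.

For all talk of how far a bond has come, bond orders are Wiberg bond orders in the IAO basis.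

The forecaster pictured a single cyclic transition state with both carbon-hydrogen bonds stretching as the hydrogen-hydrogen bond forms. The forecaster argued that losing two strong carbon-hydrogen bonds should be expensive at the saddle point. The forecaster reasoned that the nitrogen lone pair should feed into the forming ring system and should bring the barrier down. It reasoned that cleavage of C9-H9 should run ahead of formation of H6-H9. The forecaster expected the saddle point to lie near the middle of the path. It thought the whole change should go in one continuous stage.

Now the calculation. The level is B3LYP-D3(BJ)/def2-SVP in the gas phase and the energies are given in electronic energy, unless something else is named; a barrier is counted from the minimum at the reactant end of the path.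

Three bonds are worth following along the path: the contact between the two hydrogens and the two bonds that tie them to C6 and C9. At 5% of the stretch of the path in which the bonds change the electronic energy at B3LYP-D3(BJ)/def2-SVP in the gas phase is 22.5 kcal/mol above the minimum at the reactant end of the path, with H6-H9 at 1.66 Å (bond order 0.05), H6-C6 at 1.20 Å (0.84), C9-H9 at 1.19 Å (0.85).

Next question: where does the top of the climb sit? The transition state lies at 36% of the stretch of the path in which the bonds change. As for position, the blind forecast that the transition state would be central holds: judged by how far the bond changes have come, the transition state is central.

Look at the same three bonds at that top. At 36% of the stretch of the path in which the bonds change the electronic energy at B3LYP-D3(BJ)/def2-SVP in the gas phase is 46.5 kcal/mol above the minimum at the reactant end of the path, with H6-H9 at 1.11 Å (bond order 0.40), H6-C6 at 1.51 Å (0.47), C9-H9 at 1.49 Å (0.48).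

How high is it? The climb comes out as a 46.5 kcal/mol barrier in electronic energy above the minimum at the reactant end of the path at B3LYP-D3(BJ)/def2-SVP in the gas phase. A second figure for the same saddle point is a 48.7 kcal/mol barrier in electronic energy above the minimum at the reactant end of the path at ωB97M-V/def2-TZVP//B3LYP-D3(BJ)/def2-SVP in the gas phase. On the height, the blind forecast of 44.0 kcal/mol for the barrier in electronic energy above the minimum at the reactant end of the path at B3LYP-D3(BJ)/def2-SVP in the gas phase came out 2.5 kcal/mol too low.

Do the two bonds to carbon go one at a time or as a pair? Along the path H6-C6 and C9-H9 change together. At the transition state, H6-C6 and C9-H9 are about equally far along. Concerning the sequence, the blind forecast that C9-H9 would change before H6-H9 along the path has the bond orders leaning its way: they put C9-H9 ahead at the transition state, though the lead is not enough on every measure for a firm call.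

One more look at the three bonds, at the far edge of the stretch. At 100% of the stretch of the path in which the bonds change the electronic energy at B3LYP-D3(BJ)/def2-SVP in the gas phase is 15.7 kcal/mol above the minimum at the reactant end of the path, with H6-H9 at 0.77 Å (bond order 0.93), H6-C6 at 2.15 Å (0.04), C9-H9 at 2.13 Å (0.04).

The point at 100% of that stretch is not the path's end: its energy stands 12.9 kcal/mol above the minimum at the product end of the path. The calculation gives a reaction energy of 2.8 kcal/mol in electronic energy between the minima at the two ends of the path at B3LYP-D3(BJ)/def2-SVP in the gas phase. The blind forecast that the path would run in one stage holds: the path has a single stage.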